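What has to happen to the bonds in `CCCC[C:6][F:5].C1CC1[SiH3:7]>>CCCC[C@H:6]([F:5])[SiH2:7]C1CC1`, and what does each molecule bring to the step?

Start with the bonds themselves. Two have to be made, C6-Si7 and C6-H7, and one has to be broken, Si7-H7. As drawn, from left to right, this step is an insertion of a singlet carbene into the Si-H bond of a hydrosilane.

Now take the two sides in turn, beginning on the left, where there are two molecules. The carbene is `CCCC[C:6][F:5]`. Its carbon C6 stands at the end of an unbranched chain of five carbons, carries the fluorine F5, and has two bonds as drawn, with no hydrogen on it. The hydrosilane is `[SiH3:7]C1CC1`. Its silicon Si7 carries three hydrogens, H7 among them, and a cyclopropyl ring of three carbons.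

The right side holds one molecule, `CCCC[C@H:6]([F:5])[SiH2:7]C1CC1`, in which the butyl chain and the cyclopropyl ring are joined through C6 and Si7. The drawing gives C6 four bonds here, to F5, H7, Si7 and the butyl chain. These are four different groups, and the product is drawn as one stereoisomer, with a defined configuration at C6. Si7 carries two hydrogens on this side.

The class is one in which two molecules become one; the level is B3LYP-D3(BJ)/def2-SVP in the gas phase, for geometries and harmonic frequencies too; a reaction energy here is the product side's energy less the reactant side's, taken between the separate, relaxed molecules of the two sides; for the free energies every species is an ideal gas at 1 atm and 298.15 K; the entropy term is minus the temperature times the change of entropy, product side less reactant side, a plus sign for entropy lost. This step has an electronic reaction energy of -83.3 kcal/mol; in free energy it stands at -66.1 kcal/mol: a correction of +17.2 kcal/mol. The entropy term alone comes to +12.2 kcal/mol: the product is one molecule where two moved and turned freely, and that motion is now vibration; what is left of the correction, +5.0 kcal/mol, is zero-point energy and thermal enthalpy. For the 30,148 computed steps of whatever class in which two molecules become one, the largest with 28 non-hydrogen atoms, the middle one of the corrections is +18.1 kcal/mol; four in five stay between +16.0 kcal/mol and +19.8 kcal/mol; for a step whose class is not counted, that gives the rule by the count of molecules: electronic reaction energy plus 18.1 kcal/mol, margin 2.1 kcal/mol. The margin is too narrow for some kinds of joining, though, whose correction is only about 15 kcal/mol. Counting this class alone, 41 steps give a median correction of +16.6 kcal/mol, four in five between +15.4 kcal/mol and +18.3 kcal/mol; this step lies inside that range. For a further step of the class: add 16.6 kcal/mol to its electronic reaction energy to obtain the one in free energy; margin 1.7 kcal/mol (that range's widest reach from the median: at least four in five of the counted corrections are inside that margin); both margins are on the correction between the two kinds of energy, neither on the level's own error. For this step the count of molecules alone leads to -65.2 kcal/mol, the calculation to -66.1 kcal/mol: a gap of 0.9 kcal/mol, inside the count's margin of 2.1 kcal/mol. By the class's median, -83.3 kcal/mol plus 16.6 kcal/mol, the estimate for this step is -66.7 kcal/mol: a gap of 0.6 kcal/mol to the computed -66.1 kcal/mol, inside the class's margin of 1.7 kcal/mol; of the two the class's rule lands nearer.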